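Exam question: for the step `C[C:2](=[CH2:8])[O:5][CH2:7][C:3]#[C:6]C(F)F>>C[C:2]([CH2:8][C:6](C(F)F)=[C:3]=[CH2:7])=[O:5]`, how high is the barrier, and what does each level of theory give for it?

At the saddle point the reacting atoms form a ring of six atoms: C8, C2, O5, C7, C3 and C6. In the reactant, O5 links C2 and C7; C2 also carries a methyl group and the methylene end C8, and C7 is joined to the alkyne carbon C3. C6, the other alkyne carbon, bears the difluoromethyl group. Reading across the arrow, C8-C6 forms and O5-C7 breaks. C2-O5 rises to a double bond, C8-C2 drops to a single bond and C7-C3 rises to a double bond. C3-C6 is drawn triple on the left and double on the right. As drawn, from left to right, this step is a propargyl Claisen-type [3,3]-sigmatropic rearrangement to an allene.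

The saddle point and the minima on both sides were optimised at B3LYP-D3(BJ)/def2-SVP in the gas phase. The levels B3LYP/def2-SVP and M06-2X/6-31G(d) are single points on those structures. How high is the barrier at the level of the optimisation, and how much energy does the step release? What does each further level give, and how far does each stand from the level of the optimisation?

Unless something else is named, an energy here is an electronic energy at B3LYP-D3(BJ)/def2-SVP in the gas phase and a barrier is counted from the reactant at its lowest located minimum. For the saddle point the calculation gives a barrier of 21.8 kcal/mol at B3LYP-D3(BJ)/def2-SVP in the gas phase, in electronic energy, above the reactant at its lowest located minimum. The step as a whole has a reaction energy of -30.4 kcal/mol at B3LYP-D3(BJ)/def2-SVP in the gas phase, in electronic energy, between the reactant and the product, each at its lowest located minimum.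

Now the dispersion term comes off. The saddle point then stands at a barrier of 24.5 kcal/mol at B3LYP/def2-SVP//B3LYP-D3(BJ)/def2-SVP in the gas phase, in electronic energy, above the reactant at its lowest located minimum. The step as a whole comes to a reaction energy of -28.8 kcal/mol at B3LYP/def2-SVP//B3LYP-D3(BJ)/def2-SVP in the gas phase, in electronic energy, between the reactant and the product, each at its lowest located minimum. As for the dispersion term itself, at B3LYP-D3(BJ)/def2-SVP, in electronic energy, the D3(BJ) dispersion term lowers the barrier, counted from the reactant at its lowest located minimum, by 2.7 kcal/mol.

The remaining level brings a different functional and a different basis set. Here the saddle point stands at a barrier of 25.4 kcal/mol at M06-2X/6-31G(d)//B3LYP-D3(BJ)/def2-SVP in the gas phase, in electronic energy, above the reactant at its lowest located minimum. For the step as a whole there is a reaction energy of -27.5 kcal/mol at M06-2X/6-31G(d)//B3LYP-D3(BJ)/def2-SVP in the gas phase, in electronic energy, between the reactant and the product, each at its lowest located minimum. Set against B3LYP-D3(BJ)/def2-SVP, M06-2X/6-31G(d)//B3LYP-D3(BJ)/def2-SVP raises the barrier, counted from the reactant at its lowest located minimum, by 3.6 kcal/mol; both barriers are in electronic energy in the gas phase.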